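`COC(=O)OC[C@:9]1([F:4])[N:2]=[N:6]1`

The bonds to be broken are C9-N2 and C9-N6 in `COC(=O)OC[C@:9]1([F:4])[N:2]=[N:6]1>>COC(=O)OC[C:9][F:4].[N:2]#[N:6]`, and no bond is drawn as forming. The step drawn here, read from left to right, is a loss of dinitrogen from a diazirine to a carbene. The reactant carries a three-membered ring of one carbon and two nitrogen atoms, with a double bond between the nitrogens. C9 bears F4 and a methylene arm that runs through oxygen to a methyl carbonate group, and it keeps both on the product side. None of the bonds in that arm changes as drawn. N2 and N6 leave as one molecule, and the N2-N6 double bond of the ring appears as a triple bond on the product side. C9 ends with two neighbours, F4 and the methylene carbon. How high is the saddle point between these two ends? Is that height one number, or does it move with the kind of energy, the level of theory and the medium in which it is quoted?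

What follows is electronic energy at ωB97M-V/def2-TZVP on geometries from B3LYP-D3(BJ)/def2-SVP in the gas phase, with each barrier counted from the reactant at its lowest located minimum, wherever nothing else is named. On this footing, the calculation finds a barrier that comes to 34.2 kcal/mol above the reactant at its lowest located minimum, in electronic energy at ωB97M-V/def2-TZVP//B3LYP-D3(BJ)/def2-SVP in the gas phase. Zero-point energy is the vibrational energy that a molecule retains in its lowest vibrational state. With that term included, the step has a barrier that comes to 31.9 kcal/mol above the reactant at its lowest located minimum, in electronic energy with zero-point energy at ωB97M-V/def2-TZVP//B3LYP-D3(BJ)/def2-SVP in the gas phase. Enthalpy gives a barrier that comes to 32.1 kcal/mol above the reactant at its lowest located minimum, in enthalpy at ωB97M-V/def2-TZVP//B3LYP-D3(BJ)/def2-SVP in the gas phase. The next kind, free energy with harmonic modes, brings a barrier that comes to 31.9 kcal/mol above the reactant at its lowest located minimum, in free energy (harmonic, 1 atm) at ωB97M-V/def2-TZVP//B3LYP-D3(BJ)/def2-SVP in the gas phase. The treatment of the low modes after Grimme yields a barrier that comes to 31.7 kcal/mol above the reactant at its lowest located minimum, in free energy (low modes after Grimme, 1 atm) at ωB97M-V/def2-TZVP//B3LYP-D3(BJ)/def2-SVP in the gas phase. A change of standard state comes next: the harmonic treatment then shows a barrier that comes to 31.9 kcal/mol above the reactant at its lowest located minimum, in free energy (harmonic, 1 M) at ωB97M-V/def2-TZVP//B3LYP-D3(BJ)/def2-SVP in the gas phase, and the treatment after Grimme shows a barrier that comes to 31.7 kcal/mol above the reactant at its lowest located minimum, in free energy (low modes after Grimme, 1 M) at ωB97M-V/def2-TZVP//B3LYP-D3(BJ)/def2-SVP in the gas phase. The level used for the geometries allows the same comparison for free energy. The barrier, counted from the reactant at its lowest located minimum, falls by 2.3 kcal/mol when free energy (harmonic, 1 atm) takes the place of electronic energy at B3LYP-D3(BJ)/def2-SVP in the gas phase.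

What happens to the height when the geometries stay fixed and the method for the energy changes? On the geometries optimised at B3LYP-D3(BJ)/def2-SVP, the saddle point's and those of the minima on both sides, the barrier in electronic energy above the reactant at its lowest located minimum in the gas phase comes to 33.9 kcal/mol at B3LYP-D3(BJ)/def2-SVP, 31.5 kcal/mol at B3LYP-D3(BJ)/6-31G(d), 36.9 kcal/mol at ωB97X-D/6-311+G(d,p), 40.3 kcal/mol at ωB97X-D/def2-SVP and 34.2 kcal/mol at ωB97M-V/def2-TZVP. Each of the other levels can be set against the level of the geometries. For the first of the comparisons, set against B3LYP-D3(BJ)/def2-SVP, B3LYP-D3(BJ)/6-31G(d)//B3LYP-D3(BJ)/def2-SVP lowers the barrier, counted from the reactant at its lowest located minimum, by 2.4 kcal/mol; both barriers are in electronic energy in the gas phase. Next in line, set against B3LYP-D3(BJ)/def2-SVP, ωB97X-D/6-311+G(d,p)//B3LYP-D3(BJ)/def2-SVP raises the barrier, counted from the reactant at its lowest located minimum, by 3.0 kcal/mol; both barriers are in electronic energy in the gas phase. In the third comparison, set against B3LYP-D3(BJ)/def2-SVP, ωB97X-D/def2-SVP//B3LYP-D3(BJ)/def2-SVP raises the barrier, counted from the reactant at its lowest located minimum, by 6.4 kcal/mol; both barriers are in electronic energy in the gas phase.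

Four continuum treatments of two solvents remain. With the first solvent, at B3LYP-D3(BJ)/def2-SVP, in electronic energy, a conductor-like polarizable continuum model of toluene in place of the gas phase moves the barrier, counted from the reactant at its lowest located minimum, by 0.2 kcal/mol: the two values count as about the same. With the second model of that solvent, at B3LYP-D3(BJ)/def2-SVP, in electronic energy, the SMD (solvation model based on density) continuum model of toluene in place of the gas phase moves the barrier, counted from the reactant at its lowest located minimum, by 0.7 kcal/mol: the two values count as about the same. Passing to the other solvent, at B3LYP-D3(BJ)/def2-SVP, in electronic energy, a conductor-like polarizable continuum model of acetonitrile in place of the gas phase moves the barrier, counted from the reactant at its lowest located minimum, by 0.4 kcal/mol: the two values count as about the same. In the last of the four, at B3LYP-D3(BJ)/def2-SVP, in electronic energy, the SMD (solvation model based on density) continuum model of acetonitrile in place of the gas phase raises the barrier, counted from the reactant at its lowest located minimum, by 1.3 kcal/mol.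

Where does the step lead once the ring has given up its two nitrogen atoms? The path ends with an 8.5 kcal/mol reaction energy between the minima at the two ends of the path, in electronic energy at B3LYP-D3(BJ)/def2-SVP in the gas phase. The step shows a 3.4 kcal/mol reaction energy between the minima at the two ends of the path, in electronic energy at ωB97M-V/def2-TZVP//B3LYP-D3(BJ)/def2-SVP in the gas phase.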